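`C[N:8](C[C:9](N)=[O:4])[C:2]#N`

Student: In this rearrangement the cyano group ends up on oxygen and a small ring appears; how do I follow what the bonds do along the way?

Start with the list of bonds, by their atom labels. N8-C9 forms. C2-O4 forms. N8-C2 breaks. C9-O4, drawn double in the starting material, drops to a single bond. The whole change is written as `C[N:8](C[C:9](N)=[O:4])[C:2]#N>>C[N:8]1C[C@@:9]1(N)[O:4][C:2]#N`.

Now look at where these atoms sit. In the reactant `C[N:8](C[C:9](N)=[O:4])[C:2]#N`, N8 carries a methyl group, the cyano carbon C2 and a methylene group. That methylene group links N8 to C9, the carbonyl carbon of a primary amide, and O4 is the carbonyl oxygen. In the product `C[N:8]1C[C@@:9]1(N)[O:4][C:2]#N`, N8, the methylene carbon and C9 make up a ring of three atoms as drawn. C9 there holds the amino group and O4, and O4 holds the cyano group through C2.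

The four atoms N8, C9, O4 and C2 are the ones whose connections are exchanged, and at the transition state the reacting atoms form a ring of four atoms.

From the drawings alone, several things stay open, and I will put them as questions. Do the two new bonds change together or one after the other? Where on the path does the transition state lie? What do the lengths and bond orders of the three bonds look like near the top, and again at the product end? How high is the barrier?

Two conventions are needed for the answers. On bonding, charges are IAO charges and bond orders are Wiberg bond orders in the IAO basis. On energies, the level is B3LYP-D3(BJ)/def2-SVP in the gas phase and the energies are given in electronic energy, unless something else is named; a barrier is counted from the minimum at the reactant end of the path.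

Take the two new bonds to begin with. Each of them ties one end of the carbonyl group to one end of the nitrogen-cyano link. On their sequence the calculation finds that along the path N8-C9 and C2-O4 change together.

Next, the place of the saddle point: the transition state lies at 55% of the stretch of the path in which the bonds change.

Walk now to a point close to it and look at all three bonds at once. What are N8 and C9, C2 and O4, and N8 and C2 to each other there? The computed path shows that at 51% of the stretch of the path in which the bonds change the electronic energy at B3LYP-D3(BJ)/def2-SVP in the gas phase is 84.0 kcal/mol above the minimum at the reactant end of the path, with N8-C9 at 1.64 Å (bond order 0.61), C2-O4 at 1.55 Å (0.66), N8-C2 at 1.56 Å (0.74).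

Then go on to the product end of the stretch. The things to check there are whether the small ring has its N8-C9 link, what O4 and C2 have become to each other, and how distant the cyano carbon now is from N8. In the optimised path, at 99% of that stretch the energy is 62.8 kcal/mol, with N8-C9 at 1.41 Å (bond order 0.97), C2-O4 at 1.32 Å (1.11), N8-C2 at 2.16 Å (0.08).

That leaves the height of the climb. For the path itself the result is a barrier in electronic energy above the minimum at the reactant end of the path at B3LYP-D3(BJ)/def2-SVP in the gas phase that comes to 84.3 kcal/mol. A second energy evaluation on the same geometries yields a barrier in electronic energy above the minimum at the reactant end of the path at ωB97M-V/def2-TZVP//B3LYP-D3(BJ)/def2-SVP in the gas phase that comes to 81.2 kcal/mol.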